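`c1ccc([C:9]2=[N:8][C@H:4](C3CC3)[CH2:7]2)cc1>>c1ccc([C:9](/[N:8]=[CH:4]\C2CC2)=[CH2:7])cc1`

`c1ccc([C:9]2=[N:8][C@H:4](c3ccoc3)[CH2:7]2)cc1>>c1ccc([C:9](/[N:8]=[CH:4]\c2ccoc2)=[CH2:7])cc1`

Read from left to right, both reactions drawn here are of one class: each is a four-electron ring opening of a 1-azetine.

The single change between the two structures is the group on C4: the cyclopropyl member carries a cyclopropyl group at that atom, the 3-furyl member a 3-furyl group. The cyclopropyl group is a three-membered ring of carbon atoms. The 3-furyl group is a five-membered ring of four carbons and one oxygen, attached through a ring carbon that is not bonded to the oxygen. Each reactant is a four-membered ring of three carbons and one nitrogen. Its ring atoms run C9, N8, C4, C7 and back to C9, with a double bond between C9 and N8. C9 bears a phenyl group, C7 is a methylene carbon, and C4 bears one hydrogen besides the varied group. In both members C7-C4 breaks, and this is the one bond that breaks; no new bond forms between atoms that were apart. C7-C9 rises to a double bond, N8-C4 rises to a double bond, and C9-N8 drops to a single bond. The varied group stands directly on a reacting atom: C4 is one end of the breaking bond and one end of a bond that rises to a double bond. Each product is an open chain running from C7 through C9 and N8 to C4, with the phenyl group still on C9 and the varied group on C4 at the chain end.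

Every barrier below is an electronic energy in the gas phase; either member's barrier starts from the reactant at its lowest located minimum; a gap is called only where it is larger than 1.0 kcal/mol; one set of geometries, from B3LYP-D3(BJ)/def2-SVP, serves both levels.

At B3LYP-D3(BJ)/def2-SVP, the cyclopropyl member has a barrier of 36.6 kcal/mol and the 3-furyl member one of 34.7 kcal/mol: the 3-furyl member has the lower one, by 1.9 kcal/mol.

At B3LYP-D3(BJ)/def2-TZVP the barrier is 35.4 kcal/mol for the cyclopropyl member and 33.5 kcal/mol for the 3-furyl member; between the two lies a gap of 1.9 kcal/mol, the 3-furyl member being the lower.

Set against B3LYP-D3(BJ)/def2-SVP, B3LYP-D3(BJ)/def2-TZVP moves the cyclopropyl member's barrier by -1.2 kcal/mol and the 3-furyl member's by -1.2 kcal/mol; the gap, the 3-furyl member's barrier less the cyclopropyl member's, stays at -1.9 kcal/mol: no move, to the tenth.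

Taking the counted pairs of the class together, 399 pairs of 336 reactions, 1.3 kcal/mol is the median size of a barrier's move and 0.3 kcal/mol that of a gap's; eight of ten gaps move by 1.0 kcal/mol or less; of the 266 pairs whose gap is called at B3LYP-D3(BJ)/def2-SVP, the order is kept at B3LYP-D3(BJ)/def2-TZVP by 243, turned round by none and too close to call for 23; the count holds this pair too.

For a further pair of this class, the gap at B3LYP-D3(BJ)/def2-SVP stands for the gap at B3LYP-D3(BJ)/def2-TZVP, give or take 1.0 kcal/mol in eight cases of ten; the barriers themselves move at least twice as far: 1.3 kcal/mol in the median against 0.3 kcal/mol; how true either level is lies outside these numbers.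

With 0.0 kcal/mol, the move of this pair's gap lies within the 1.0 kcal/mol that eight of ten keep; the order of the two holds, with the 3-furyl member the lower at B3LYP-D3(BJ)/def2-SVP as at B3LYP-D3(BJ)/def2-TZVP.

How often such an estimate holds was counted on some computed cases of the class; for further cases it may hold less often.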